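The bonds to be made and broken are read from the labels of `[H]/N=[C:7]([C:1](N)=O)/[C:8](C)=[N:5]/[H]>>C[C:8]([NH:5][C:1](N)=O)=[C:7]=N`: C1-N5 forms and C1-C7 breaks. By its class are meant the steps of two public data sets, computed anew, that share its pattern of bonds formed, broken and changed in order between the same elements.

What is the reactant? It is a single open-chain molecule of four carbons, with no ring. C1 is the carbon of a primary amide group: it bears a carbonyl oxygen and an amino group, and it is bonded to C7. C7 bears a double bond to an imine nitrogen with one hydrogen, and it is bonded to C8. C8 bears a methyl group and a double bond to N5, a second imine nitrogen with one hydrogen. Two imine groups therefore stand on neighbouring carbons, with the amide group on one of these carbons and the methyl group on the other.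

What has to happen at the reacting atoms? The amide group passes from C7 to N5: C1-C7 is lost and C1-N5 forms, and C1 keeps its oxygen and its amino group. C7-C8 rises to a double bond, and C8-N5 drops to a single bond. Every hydrogen stays on its atom. The methyl group stays on C8, and the imine nitrogen stays on C7. At the saddle point the reacting atoms C1, C7, C8 and N5 form a ring of four atoms.

What is new in the product? N5 now bears C1, C8 and its hydrogen, and this makes a urea unit out of the amide group. C7 now bears two double bonds, one to C8 and one to its nitrogen: a ketenimine.

Counted from the minimum at the reactant end of the path: electronic energies, gas phase, geometries from B3LYP-D3(BJ)/def2-SVP throughout. 68.6 kcal/mol at B3LYP/def2-SVP, 69.2 kcal/mol at B3LYP-D3(BJ)/def2-SVP: this step's barrier moves by +0.6 kcal/mol between the two. Of its class 282 steps are computed alike: for them that move has a median of -0.1 kcal/mol, and eight of ten lie between -0.8 kcal/mol and +0.5 kcal/mol: this step lies over the upper end of that span. A small median move, -0.1 kcal/mol: what counts on a next step of this class computed alike is the allowance, 0.7 kcal/mol around the barrier at B3LYP/def2-SVP with the median added: it held in eight of ten or more of these steps. For this step too the sum came within the allowance: 68.5 kcal/mol, 0.7 kcal/mol from its barrier at B3LYP-D3(BJ)/def2-SVP; the allowance is the longer of the span's two sides, so a step beyond the span's nearer end can still lie within the allowance; with nothing added the two barriers lie 0.6 kcal/mol apart; this step is one of the 282 steps counted.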